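`O=[C:2]([N:5]=[N+:7]=[N-:3])[C:9]1(C2OCCO2)CCC1>>[N:3]#[N:7].O=[C:2]=[N:5][C:9]1(C2OCCO2)CCC1`

`COc1ccccc1[C:9]1([C:2](=O)[N:5]=[N+:7]=[N-:3])CCC1>>COc1ccccc1[C:9]1([N:5]=[C:2]=O)CCC1.[N:7]#[N:3]`

Taken from left to right as drawn, the one reaction is a Curtius rearrangement and so is the other.

Same in both members: a cyclobutane ring, with two substituents on one ring carbon. That carbon is C9, and one of its substituents is an acyl azide in both cases: C2 carries the carbonyl oxygen and is bonded to N5, and the azide chain runs N5, N7, N3. So each left-hand side is a single molecule. Each right-hand side is two molecules: dinitrogen, made of N3 and N7, and an isocyanate, with N5 now bonded to C9 and C2 at the end of the chain, still carrying its oxygen.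

Bond changes, identical for both members: C9-N5 is new on the right-hand side. C9-C2 and N5-N7 are gone. C2-N5, drawn single on the left, is drawn double on the right, and N7-N3, drawn double on the left, is drawn triple on the right.

The one thing that changes from member to member is the second substituent on the ring carbon. The 1,3-dioxolan-2-yl member has a saturated five-membered ring with two oxygens, attached through the carbon between them. The 2-methoxyphenyl member has a benzene ring, with the methoxy group on the ring carbon next to the point of attachment. Either group is bonded directly to C9, an atom whose bonds change, on both sides of the reaction. C9 links the group to C2 on the left-hand side and to N5 on the right-hand side.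

What is compared throughout is the reaction energy at B3LYP-D3(BJ)/def2-SVP in the gas phase; structures are not part of the comparison: reactants and products are those of B3LYP-D3(BJ)/def2-SVP, and so are the harmonic frequencies; right-hand side less left-hand side, taken between the separate, relaxed molecules of the two sides: that is either member's reaction energy; a difference of 1.0 kcal/mol or less is too close to call; above that, the lower reaction energy is the more negative or less positive one; the conditions behind a free energy are an ideal gas at 1 atm for each molecule, and 298.15 K; one molecule ends as two in both reactions: translation and rotation are gained at the cost of vibration, a gain of entropy that the free energy counts and the electronic energy does not.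

The 1,3-dioxolan-2-yl member's reaction energy in electronic energy amounts to -48.7 kcal/mol, the 2-methoxyphenyl member's to -44.6 kcal/mol, so that the 1,3-dioxolan-2-yl member lies 4.1 kcal/mol lower.

For the reaction energy in free energy the calculation returns -61.1 kcal/mol for the 1,3-dioxolan-2-yl member and -56.9 kcal/mol for the 2-methoxyphenyl member; the two differ by 4.2 kcal/mol, with the 1,3-dioxolan-2-yl member the lower.

The difference, the 2-methoxyphenyl member's reaction energy less the 1,3-dioxolan-2-yl member's, is itself a reaction energy: that of a formal exchange, the 2-methoxyphenyl member's reaction run forwards and the 1,3-dioxolan-2-yl member's run backwards.

The step from electronic energy to free energy changes the reaction energy of the 1,3-dioxolan-2-yl member by -12.4 kcal/mol and that of the 2-methoxyphenyl member by -12.3 kcal/mol; the difference reads +4.1 kcal/mol in electronic energy and +4.2 kcal/mol in free energy and so changes by 0.1 kcal/mol.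

From 203 reactions of this class 297 pairs were formed and counted: the median sizes are 12.7 kcal/mol for the shift of a reaction energy and 0.4 kcal/mol for the change of a difference; in eight pairs out of ten the change stays at 0.8 kcal/mol or less; for the 148 pairs that can be ranked in electronic energy, the ranking in free energy is the same in 126, reversed in none and too close to call in 22; this pair is part of that count.

On a further pair from this class, the difference in free energy can be put equal to the one in electronic energy, a rule that is off by 0.8 kcal/mol or less eight times out of ten; of the 148 ranked pairs the ranking survives in 126; single reaction energies are shifted at least twice as much, 12.7 kcal/mol against 0.4 kcal/mol in the median; the 0.8 kcal/mol reflects how the differences scatter, not how accurate the harmonic treatment is.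

This pair's own difference changes by 0.1 kcal/mol between the two settings, within the rule's 0.8 kcal/mol; and the 1,3-dioxolan-2-yl member keeps the lower reaction energy from electronic energy to free energy.

How often such an estimate holds was counted on some computed cases of the class; for further cases it may hold less often.

On the same geometries the more reliable ωB97M-V/def2-TZVP gives electronic reaction energies of -58.1 kcal/mol for the 1,3-dioxolan-2-yl member and -54.2 kcal/mol for the 2-methoxyphenyl member.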